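Start with the drawing, `c1cncc([C@@H:6]([CH:4]=[CH2:1])[S:5][C:7]#[N:3])c1`. C6 is the busy carbon: it carries one hydrogen, a pyridine ring, the vinyl group made of C4 and C1, and the sulfur S5. S5 is joined to the cyano group, where C7 has a triple bond to N3. C1 is a bare methylene end with nothing on it but two hydrogens. Count along the chain from N3 through C7, S5, C6 and C4 to C1 and there are six atoms.

This one reactant can give two products. One is drawn as `c1cncc([C@@H:6]([CH:4]=[CH2:1])[S:5][C:7]#[N:3])c1>>c1cncc(/[CH:6]=[CH:4]/[CH2:1][N:3]=[C:7]=[S:5])c1` and carries the E-alkene; the other is drawn as `c1cncc([C@@H:6]([CH:4]=[CH2:1])[S:5][C:7]#[N:3])c1>>c1cncc(/[CH:6]=[CH:4]\[CH2:1][N:3]=[C:7]=[S:5])c1` and carries the Z-alkene. The bonds are the same on both paths: N3-C1 forms and S5-C6 breaks in the same step. In the drawn products C6-C4 rises to a double bond, C4-C1 drops to a single bond, C7-N3 drops to a double bond and C7-S5 rises to a double bond. The sulfur ends up as the outer atom of an isothiocyanate, with the nitrogen now on the methylene carbon. At the transition state of each path the reacting atoms form a ring of six atoms. What separates the two paths, as drawn, is the geometry of the new alkene.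

The forecaster reasoned that the placement of the pyridine ring on C6 would fix that geometry. A pseudo-equatorial pyridine ring should lead to the E-alkene, and a pseudo-axial one should lead to the Z-alkene. The forecaster pictured the pseudo-equatorial ring pointing away from the forming ring and staying close to conjugated with the developing C6-C4 double bond. The pseudo-axial ring was thought to lean over the forming ring and to press on the sulfur and C7. It would also give up some of its conjugation. The forecaster judged that the slim thiocyanate part would count for little beside the placement of the pyridine ring. The forecaster expected that the E-alkene path would have the lower barrier, and it guessed a size for the gap.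

For the energies, the level is ωB97M-V/def2-TZVP//B3LYP-D3(BJ)/def2-SVP in the gas phase, the energies are given in electronic energy and a barrier is counted from the reactant at its lowest located minimum, unless something else is named. On the two barriers, the blind forecast that the E-alkene path would have the lower barrier holds: the barrier in electronic energy above the reactant at its lowest located minimum at ωB97M-V/def2-TZVP//B3LYP-D3(BJ)/def2-SVP in the gas phase on the E-alkene path, 22.5 kcal/mol, is lower than that on the Z-alkene path, 25.5 kcal/mol. The blind forecast of 2.5 kcal/mol for the gap by which the E-alkene path would lie below the other, both barriers taken in electronic energy above the reactant at its lowest located minimum at ωB97M-V/def2-TZVP//B3LYP-D3(BJ)/def2-SVP in the gas phase, came out 0.5 kcal/mol too small, which counts as a hit.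

The E-alkene path is favoured over the Z-alkene path, of the paths computed, and the barrier in electronic energy above the reactant at its lowest located minimum at ωB97M-V/def2-TZVP//B3LYP-D3(BJ)/def2-SVP in the gas phase of the Z-alkene path lies 3.0 kcal/mol above that of the E-alkene path.

What do the two transition states look like from the inside? Bond orders are Wiberg bond orders in the IAO basis, at B3LYP-D3(BJ)/def2-SVP. The transition state is central in both paths. Taking the two changing bonds on the E-alkene path, S5-C6 is further along than N3-C1 at the E-alkene transition state. The same two bonds on the other path give the same reading: at the Z-alkene transition state, N3-C1 is less advanced than S5-C6. Set side by side, the two paths are about the same in the mean share of their change in bond order that the two forming and breaking bonds have made, the share of its change in bond order that N3-C1 has made, the share of its change in bond order that S5-C6 has made and the synchronicity, all at the transition state.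

Now the far end of each path, the two alkenes themselves. Here the reaction energy in electronic energy between the reactant and the product, each at its lowest located minimum at ωB97M-V/def2-TZVP//B3LYP-D3(BJ)/def2-SVP in the gas phase on the E-alkene path, -7.8 kcal/mol, is lower than that on the Z-alkene path, -6.1 kcal/mol.

A second pair of barriers comes from the method behind the geometries, and the barrier in electronic energy above the reactant at its lowest located minimum at B3LYP-D3(BJ)/def2-SVP in the gas phase on the Z-alkene path, 15.2 kcal/mol, is higher than that on the E-alkene path, 12.4 kcal/mol.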